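`COC(=O)[N:7]=[N+:8]=[N-:2].CC(=O)[C:4](C)=[CH2:9]`

Notes for later. The ring where the bonds change has five atoms: N7, N8, N2, C4 and C9. The step as drawn: `COC(=O)[N:7]=[N+:8]=[N-:2].CC(=O)[C:4](C)=[CH2:9]>>COC(=O)[N:7]1[N:8]=[N:2][C@:4](C)(C(C)=O)[CH2:9]1`. As drawn, from left to right, this step is a 1,3-dipolar cycloaddition of an azide to an alkene.

On the left stands the azide `COC(=O)[N:7]=[N+:8]=[N-:2]`, a chain of N7, N8 and N2, with the formal plus charge on N8 and the formal minus charge on N2. N7 is the chain end that carries the methyl ester group, attached through its carbonyl carbon. Its partner is the alkene `[CH2:9]=[C:4](C)C(C)=O`, which is also a ketone. The double bond of this alkene joins C4 and C9. C9 is the methylene end, and C4 carries a methyl group and an acetyl group.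

On the right stands one molecule, the triazoline `COC(=O)[N:7]1[CH2:9][C@@:4](C)(C(C)=O)[N:2]=[N:8]1`. Two bonds are new. N7-C9 forms between the ester-bearing nitrogen and the methylene end. N2-C4 forms between the terminal nitrogen of the azide and the substituted alkene carbon. The drawing shows no bond lost outright. N7-N8 drops to a single bond, and C9-C4 drops to a single bond. The formal charges on N8 and N2 are gone. C4 is now a stereocentre, with N2, C9, a methyl group and an acetyl group around it, and the product is drawn with one defined configuration there.

Both reaction energies are differences between the separate, relaxed molecules of the two sides, product side less reactant side; in this class two molecules become one; everything here is at B3LYP-D3(BJ)/def2-SVP in the gas phase, the geometries and harmonic frequencies too. This step's reaction energy is -27.9 kcal/mol in electronic energy and -24.3 kcal/mol with zero-point energy: a correction of +3.6 kcal/mol. Joining two molecules into one turns part of their free motion into vibrations; each vibration holds zero-point energy even at absolute zero, and the product side carries more of that energy. Class aside, over 22,029 computed steps in which two molecules become one, none larger than 28 non-hydrogen atoms, the middle one of the corrections is +4.5 kcal/mol; four in five stay between +3.4 kcal/mol and +5.6 kcal/mol; for a similar step of a class not counted here: add 4.5 kcal/mol to its electronic reaction energy; margin 1.1 kcal/mol. That margin comes from the classes counted, most of them cycloadditions, and holds less often outside them. In this class by itself 636 steps are counted: a median correction of +4.0 kcal/mol, with four in five from +3.6 kcal/mol to +4.5 kcal/mol; this step's own correction lies at the lower end of that range. With the class known, add 4.0 kcal/mol to a further step's electronic reaction energy to get the one with zero-point energy, with a margin of 0.5 kcal/mol (how far that range reaches from its median); the two margins come from how far the corrections scatter; the error of the level itself is in neither. On this step the coarser rule gives -23.4 kcal/mol against -24.3 kcal/mol computed: 0.9 kcal/mol apart, inside the coarser rule's margin of 1.1 kcal/mol. With the class's median instead, -27.9 kcal/mol plus 4.0 kcal/mol makes -23.9 kcal/mol, 0.4 kcal/mol away from the computed -24.3 kcal/mol, inside the class's margin of 0.5 kcal/mol; on this step the class's rule is the closer of the two.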